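`C[C:8](C)([S@+:3]([CH2-:7])[c:6]1ccc([N+](=O)[O-])cc1)[CH3:4]`

You start at a sulfur atom, S3, with a positive formal charge and three carbons on it: C7, a methylene carbon with a negative formal charge; C6, a carbon of a benzene ring that has a nitro group para to S3; and C8, the quaternary carbon of a tert-butyl group. Here is the step as drawn: `C[C:8](C)([S@+:3]([CH2-:7])[c:6]1ccc([N+](=O)[O-])cc1)[CH3:4]>>O=[N+]([O-])c1cc[c:6]([S:3][CH3:7])cc1.C[C:8](C)=[CH2:4]`. As drawn, from left to right, this step is an alpha',beta elimination of a free sulfonium ylide over five centres, the ylide carbon taking the beta hydrogen, giving an alkene and a sulfide.

What sits at the reacting atoms? C7 bears two hydrogens, and its only other bond goes to S3. C8 bears three methyl groups, and C4 is the carbon of one of them. H4 is one of the three hydrogens on C4. How are C4 and C7 connected? They share no bond: C8 and S3 stand between them, and the chain H4, C4, C8, S3, C7 holds the five centres of the step.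

Which bonds change? One bond forms, H4-C7, and two break, H4-C4 and C8-S3. One molecule goes in, and two come out. What is new in them? In the sulfide, S3 is neutral and bears two carbons, C6 and C7, and C7 is now a methyl carbon with the former H4 as its third hydrogen. In the alkene, C4-C8 rises to a double bond, and C4 is a methylene end. The two formal charges of the reactant are gone.

B3LYP-D3(BJ)/def2-SVP for energies, geometries and harmonic frequencies alike, an ideal gas at 298.15 K and 1 atm; in this class one molecule passes through the saddle point, and barriers count from the reactant at its lowest located minimum. To the electronic barrier are added the changes in zero-point energy and thermal enthalpy and the entropy term, which is minus the temperature times the change in entropy. This step's barrier goes from 8.9 kcal/mol in electronic energy to 6.7 kcal/mol in free energy: by -2.2 kcal/mol. The corrections of 62 counted steps of the class have a median of -1.9 kcal/mol; four fifths lie from -2.4 kcal/mol to -1.3 kcal/mol; the step told here lies inside that range. On a further step of the class take 1.9 kcal/mol off the electronic barrier and keep a margin of 0.6 kcal/mol: that held in at least four of five counted steps. 8.9 kcal/mol less 1.9 kcal/mol leaves 7.0 kcal/mol; computed: 6.7 kcal/mol; the gap, 0.3 kcal/mol, lies inside the margin. B3LYP-D3(BJ)/def2-SVP puts this step's electronic barrier too low: on the same geometries ωB97M-V/def2-TZVP gives 20.0 kcal/mol.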